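`[CH:9]#[CH:8].CC(C)O[BH:7]OC(C)C`

Which bonds have to be made and broken among C9, C8, B7 and H7? Read them off the drawing: `[CH:9]#[CH:8].CC(C)O[BH:7]OC(C)C>>CC(C)O[B:7](OC(C)C)[CH:9]=[CH2:8]`.

The step drawn here, read from left to right, is a hydroboration of an alkyne by a free monomeric borane, boron and hydrogen adding to one side over four centres.

What are you looking at on the left? Ethyne, `[CH:9]#[CH:8]`, and diisopropoxyborane, `CC(C)O[BH:7]OC(C)C`. Each carbon of ethyne, C9 and C8, carries one hydrogen, so the two ends are alike as drawn, and C9 is simply the end that meets boron. B7 bears H7 and two isopropoxy groups, each attached through its oxygen.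

And on the right? One molecule, diisopropyl vinylboronate, `[CH2:8]=[CH:9][B:7](OC(C)C)OC(C)C`. Which bonds are new? C9-B7 and C8-H7. Which one is gone? B7-H7: H7 passes from B7 to C8. What becomes of the carbons? C9-C8, a triple bond on the left, stands as a double bond on the right. C9 now carries boron and its one hydrogen, and C8 is a methylene end holding the former H7 and its original hydrogen. B7 has three neighbours on both sides: the two oxygens, and C9 in the place of H7.

A reaction energy is the difference between the separate, relaxed molecules of the two sides; electronic energies in the gas phase are used throughout; only the level of the energy changes: the geometries are those of B3LYP-D3(BJ)/def2-SVP.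

For this step the calculation gives a reaction energy of -53.5 kcal/mol at B3LYP-D3(BJ)/def2-SVP and of -49.1 kcal/mol at ωB97M-V/def2-TZVP: a shift of +4.4 kcal/mol.

Within the class, over 104 counted steps, the same change of level shifts the reaction energy by +3.6 kcal/mol in the median, by +2.8 kcal/mol to +4.4 kcal/mol in eight of ten; among those counted, this step lies at the upper end of that span.

Given a further step of the class, its reaction energy at B3LYP-D3(BJ)/def2-SVP plus 3.6 kcal/mol stands for the one at ωB97M-V/def2-TZVP, with a margin of 0.8 kcal/mol (how far the span above reaches from its median); what the margin covers is the shift's spread among the counted steps, not the error of either level.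

This step by the rule: -53.5 kcal/mol plus 3.6 kcal/mol comes to -49.9 kcal/mol; the calculation at ωB97M-V/def2-TZVP has -49.1 kcal/mol, a gap of 0.8 kcal/mol, inside the margin.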